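Bonds to make and break in `CC(=O)[CH:8]=[N+:2]=[N-:9].c1coc(C[C:5]#[CH:6])n1>>CC(=O)[C@@H:8]1[N:2]=[N:9][C:5](Cc2ncco2)=[CH:6]1`: C8-C6 and N9-C5 are new, and no bond is lost outright. As drawn, from left to right, this step is a 1,3-dipolar cycloaddition of a diazo compound to an alkyne. Left side, the diazo compound: C8 carries one hydrogen and an acetyl group and is double-bonded to N2, which is double-bonded to the terminal N9. Formal charges as drawn: plus on N2, minus on N9. Left side, the alkyne: it is terminal, with C6 carrying the hydrogen and C5 carrying a methylene group. That methylene links it to an oxazole ring, at the ring carbon between the ring oxygen and the ring nitrogen. Right side, one molecule: a five-membered ring running C8, N2, N9, C5, C6 and back to C8, with no formal charge on any atom. C8-N2 drops to a single bond. C6-C5, triple on the left, is double on the right, and the ring's other double bond joins N2 and N9. C8 is now a stereocentre, drawn with one configuration, its four partners being the hydrogen, the acetyl group, N2 and C6. The energies are electronic, in the gas phase; reaction energies are differences between the separate, relaxed molecules of the two sides; only the level of the energy changes: the geometries are those of B3LYP-D3(BJ)/def2-SVP. For this step the calculation gives a reaction energy of -50.1 kcal/mol at B3LYP-D3(BJ)/def2-SVP and of -51.9 kcal/mol at ωB97M-V/def2-TZVP: a shift of -1.8 kcal/mol. In this class, with 479 steps counted, shifts run from -4.2 kcal/mol to -0.6 kcal/mol in eight cases of ten, with a median of -2.4 kcal/mol; this step is among those counted and lies inside that span. For a further step in this class, take 2.4 kcal/mol off the value at B3LYP-D3(BJ)/def2-SVP, and the result estimates its reaction energy at ωB97M-V/def2-TZVP, with a margin of 1.8 kcal/mol, that span's farthest reach from its median; that margin is on the change of level alone. This step by the rule: -50.1 kcal/mol less 2.4 kcal/mol comes to -52.5 kcal/mol, where ωB97M-V/def2-TZVP gives -51.9 kcal/mol, a gap of 0.6 kcal/mol, inside the margin.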